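Around the reacting atoms of `C=[C:2]1[CH-:3][N@@+:9]1(C)N>>C=[C:2]=[CH:3][N:9](C)N`, a methylene group sits on C2 through a double bond, a single hydrogen sits on C3, and a methyl group and an amino group sit on N9. In this step, as in every member of its class, a carbon-nitrogen bond breaks and a carbon-carbon single bond becomes a double bond; the members are steps that start from one molecule, all from a public data set and recomputed here. The class takes in which changing bonds share an atom and leaves out all else in a structure; in size the members go up to 10 non-hydrogen atoms. The starting material is one molecule with a ring of three atoms, two carbons and a nitrogen. C2, C3 and N9 make up that ring, and N9 is joined to four atoms: both ring carbons, the methyl carbon and the amino nitrogen. N9 bears a positive formal charge and C3 a negative one, and the two cancel, leaving the molecule neutral as drawn. N9-C2 breaks, and the ring opens. C3-C2 rises to a double bond. The product is an open chain with no formal charge on any atom: C2 now stands between two double bonds, one to the methylene carbon and one to C3, while N9 has three single bonds, to C3, the methyl carbon and the amino nitrogen. Electronic energies in the gas phase, barriers from the minimum at the reactant end of the path; both levels on geometries from B3LYP-D3(BJ)/def2-SVP. From B3LYP/def2-SVP to B3LYP-D3(BJ)/def2-SVP this step's barrier goes from 6.9 kcal/mol to 7.3 kcal/mol: by +0.4 kcal/mol. The class's own record, 87 steps computed alike: a median move of +0.2 kcal/mol, eight of ten from -0.1 kcal/mol to +0.5 kcal/mol: this step lies inside that span. A small median move, +0.2 kcal/mol: what counts on a next step of this class computed alike is the allowance, 0.3 kcal/mol around the barrier at B3LYP/def2-SVP with the median added: it held in eight of ten or more of these steps. With nothing added this step's barriers at B3LYP/def2-SVP and at B3LYP-D3(BJ)/def2-SVP lie 0.4 kcal/mol apart; adding the median gives 7.1 kcal/mol and leaves 0.2 kcal/mol: within the allowance. This step belongs to the 87 steps counted.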